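`C[N:1]1[C:6](=O)[CH2:9][C@@H:8]1C`

Which of the bonds C8-C9, N1-C6, C9-C6 and C8-N1 have to be broken and which have to be raised to a double bond in `C[N:1]1[C:6](=O)[CH2:9][C@@H:8]1C>>C/[N:1]=[CH:8]/C.O=[C:6]=[CH2:9]`, and how does the barrier of this step stand between two kinds of calculation? What is called its class here: steps of two public data sets, computed anew, whose bonds form, break and change in order between the same elements and in the same pattern as this one's.

The reactant, `C[N:1]1[C:6](=O)[CH2:9][C@@H:8]1C`, is a beta-lactam: a ring of four atoms that runs N1, C6, C9, C8 and back to N1. One molecule enters the step, and no other reagent takes part. N1 is the ring nitrogen of the amide and bears a methyl group. C6 is the carbonyl carbon, bonded to N1 and to C9, with its oxygen outside the ring. C9 is a methylene group between C6 and C8. C8 bears one hydrogen and a methyl group and is the one stereocentre of the molecule.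

Two ring bonds lie opposite each other, and these are the two that are lost: C8-C9 breaks and N1-C6 breaks. No bond forms between atoms that are apart in the reactant. The other two ring bonds stay, and each changes its order: C9-C6 rises to a double bond, and C8-N1 rises to a double bond. The methyl groups on N1 and C8 stand outside this list of changing bonds.

The ring comes apart into two molecules. One is the imine `C/[CH:8]=[N:1]/C`, in which C8, a stereocentre in the reactant, now bears its hydrogen, its methyl group and a double bond to N1. The other is ketene, `[CH2:9]=[C:6]=O`, in which C6 bears its oxygen and a double bond to the methylene carbon C9.

Geometries from B3LYP-D3(BJ)/def2-SVP; on them electronic energies in the gas phase, barriers from the minimum at the reactant end of the path. The barrier of this step: 73.3 kcal/mol at M06-2X/def2-TZVP; 74.2 kcal/mol at ωB97M-V/def2-TZVP; the move, +0.9 kcal/mol. Among the 85 steps of its class computed alike the median move is +0.6 kcal/mol; between -0.3 kcal/mol and +1.7 kcal/mol lie eight of ten: this step lies inside that span. The barrier at M06-2X/def2-TZVP with the class's median added came within 1.1 kcal/mol of the barrier at ωB97M-V/def2-TZVP in eight of ten or more of these steps: allow for as much on a next step of the class. This step's own sum, 73.9 kcal/mol, misses its barrier at ωB97M-V/def2-TZVP by 0.3 kcal/mol: within the allowance; with nothing added the two barriers lie 0.9 kcal/mol apart; this step is one of the 85 steps counted.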